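In `C1CC1[N+:8](=[CH2:7])[O-:1].CN(C)[C:5]#[C:3]C>>CN(C)[C:5]1=[C:3](C)[O:1][N:8](C2CC2)[CH2:7]1` two bonds have to be made, C7-C5 and O1-C3, and none has to be broken outright.

As drawn, from left to right, this step is a 1,3-dipolar cycloaddition of a nitrone to an alkyne.

In the nitrone `[CH2:7]=[N+:8]([O-:1])C1CC1`, C7 is a methylene end, doubly bonded to N8. N8 bears a formal positive charge and a cyclopropyl group, and O1, singly bonded to N8, bears a formal negative charge. The alkyne `C[C:3]#[C:5]N(C)C` has its triple bond between C5 and C3, with a dimethylamino group on C5 and a methyl group on C3. C7-N8 drops to a single bond, and C5-C3 is a double bond as drawn in the product. New in the product `C[C:3]1=[C:5](N(C)C)[CH2:7][N:8](C2CC2)[O:1]1` is a ring of O1, N8, C7, C5 and C3, in which the formal charges at N8 and O1 are gone, C5 holds its dimethylamino group next to the methylene C7, and C3 holds its methyl group next to O1.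

Counted from the complex of the two partners: electronic energies, gas phase, geometries from B3LYP-D3(BJ)/def2-SVP throughout. +2.2 kcal/mol: by so much this step's barrier moves from B3LYP-D3(BJ)/def2-SVP, 18.8 kcal/mol, to B3LYP-D3(BJ)/def2-TZVP, 21.0 kcal/mol. The median move among 55 steps of its class computed alike is +1.9 kcal/mol; eight of ten moves range from +1.3 kcal/mol to +2.7 kcal/mol: this step lies inside that span. On a next step computed alike the B3LYP-D3(BJ)/def2-SVP barrier and the class's median together estimate the barrier that B3LYP-D3(BJ)/def2-TZVP would give, allowance 0.8 kcal/mol: among the steps counted the allowance covered eight of ten or more. The bare distance between this step's two barriers is 2.2 kcal/mol; adding the median gives 20.7 kcal/mol and leaves 0.3 kcal/mol: within the allowance. This step belongs to the 55 steps counted.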